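`C/[N:4]=[N+:7](\C)[N-:6]C(=O)C(F)(F)F.C[C:5]#[CH:1]>>C[N:4]1[N:7](C)[N:6](C(=O)C(F)(F)F)[C:5](C)=[CH:1]1`

`C/[N:4]=[N+:7](\C)[N-:6]C(=O)C(F)(F)F.CO[C:5]#[CH:1]>>CO[C:5]1=[CH:1][N:4](C)[N:7](C)[N:6]1C(=O)C(F)(F)F`

One class holds both reactions shown: taken from left to right as drawn, either one is a 1,3-dipolar cycloaddition of an azimine to an alkyne.

Common to both: the azimine `C/[N:4]=[N+:7](\C)[N-:6]C(=O)C(F)(F)F` on the left-hand side, a chain of three nitrogens, N4, N7 and N6. N4 and N7 each carry a methyl group, and N6 carries the trifluoroacetyl group; N7 has the formal plus charge, N6 the formal minus charge. Also common: an alkyne on the left, with C1 at the end that bears a hydrogen and C5 at the other end. The methyl member has `[CH:1]#[C:5]C` there, the methoxy member `[CH:1]#[C:5]OC`. Each right-hand side is one molecule, `C[C:5]1=[CH:1][N:4](C)[N:7](C)[N:6]1C(=O)C(F)(F)F` for the methyl member and `CO[C:5]1=[CH:1][N:4](C)[N:7](C)[N:6]1C(=O)C(F)(F)F` for the methoxy member: a five-membered ring of N4, N7, N6, C5 and C1, with the formal charges gone.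

Bonds, for both at once: N4-C1 forms and N6-C5 forms, and the ring closes. N4-N7 is double on the left and drops to a single bond. C1-C5 is triple on the left and double on the right.

The changed group is the one on C5: a methyl group in the methyl member, a methoxy group, bonded through its oxygen, in the methoxy member. It stands directly on C5 on both sides, an atom whose bonds change. On the left, C5 is the alkyne carbon bonded to C1; on the right, it is the ring carbon between N6 and C1.

A difference of 1.0 kcal/mol or less is too close to call; above that, the lower reaction energy is the more negative or less positive one; a reaction energy is, for both members, the difference between the separate, relaxed molecules of the two sides, left-hand side subtracted from right-hand side; reactants and products keep their gas-phase structures, and the solvent model is applied to these in a single-point calculation; neither the kind of energy nor the level changes: each number is an electronic reaction energy at B3LYP-D3(BJ)/def2-SVP.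

For the reaction energy in the gas phase the calculation returns -64.5 kcal/mol for the methyl member and -69.5 kcal/mol for the methoxy member: a difference of 5.0 kcal/mol, and the methoxy member lies lower.

The methyl member's reaction energy in a conductor-like polarizable continuum model of toluene amounts to -59.2 kcal/mol, the methoxy member's to -64.0 kcal/mol; the methoxy member's reaction energy is the lower of the two, by 4.8 kcal/mol.

Run the methoxy member's reaction forwards and the methyl member's backwards, on paper: the energy of that exchange is the methoxy member's reaction energy less the methyl member's.

Putting the conductor-like model of toluene in place of the gas phase shifts the methyl member's reaction energy by +5.3 kcal/mol and the methoxy member's by +5.5 kcal/mol; with its sign, the difference is -5.0 kcal/mol before and -4.8 kcal/mol after the change, 0.2 kcal/mol apart.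

For this class the count runs over 570 pairs, which draw on 377 reactions: one reaction energy shifts by 3.7 kcal/mol and a pair's difference by 0.8 kcal/mol (median sizes); in eight pairs out of ten the difference changes by 1.7 kcal/mol at most; 447 pairs can be ranked in the gas phase, and in the conductor-like model of toluene the ranking is unchanged in 423, reversed in none and lost, as too close, in 24; this pair was itself counted.

Given a further pair from this class, take the difference in the conductor-like model of toluene to be its value in the gas phase: within 1.7 kcal/mol of that value eight times out of ten; the lower member stays the lower in 423 of 447 pairs that can be ranked; one reaction energy alone shifts by 3.7 kcal/mol in the median, at least double the 0.8 kcal/mol of a difference; agreement between the two settings is counted; the accuracy of the continuum model is a separate matter.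

Carried over unchanged, this pair's difference would be off by 0.2 kcal/mol, within the 1.7 kcal/mol allowed; the methoxy member stays the lower member, in the gas phase and in the conductor-like model of toluene.

How often such an estimate holds was counted on some computed cases of the class; for further cases it may hold less often.

With the geometries unchanged, a better level, ωB97M-V/def2-TZVP, gives gas-phase reaction energies of -61.5 kcal/mol for the methyl member and -66.9 kcal/mol for the methoxy member.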